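Start with what hangs on the reacting atoms. The diene is the five-membered ring `Cl[C:7]1=[CH:9]C[CH:6]=[CH:1]1`. C7 carries the chlorine and C1 carries a hydrogen. The two ends of the diene, C9 and C6, each carry a hydrogen and are joined through the methylene carbon of the ring. C9 is double-bonded to C7, and C6 is double-bonded to C1. The partner is the imine `C/[N:3]=[CH:5]/C1CCC1`, with a carbon-nitrogen double bond between C5 and N3. A methyl group sits on N3, and a cyclobutyl group and a hydrogen sit on C5.

The two ends of the diene differ, and so do the two ends of the imine. That gives two ways to line the molecules up. The para way pairs C5 with C6 and N3 with C9, as in `Cl[C:7]1=[CH:9]C[CH:6]=[CH:1]1.C/[N:3]=[CH:5]/C1CCC1>>C[N:3]1[C@H:9]2C[C@H:6]([CH:1]=[C:7]2Cl)[C@@H:5]1C1CCC1`, and there C6-C5 and C9-N3 form. The meta way pairs C5 with C9 and N3 with C6, as in `Cl[C:7]1=[CH:9]C[CH:6]=[CH:1]1.C/[N:3]=[CH:5]/C1CCC1>>C[N:3]1[C@H:6]2C[C@H:9]([C:7](Cl)=[CH:1]2)[C@H:5]1C1CCC1`, and there C9-C5 and C6-N3 form. Each way can run endo or exo, with the cyclobutyl group as the reference group, which gives four paths and four products: endo para `C[N:3]1[C@H:9]2C[C@H:6]([CH:1]=[C:7]2Cl)[C@@H:5]1C1CCC1`, exo meta `C[N:3]1[C@@H:6]2[CH:1]=[C:7](Cl)[C@@H:9](C2)[C@H:5]1C1CCC1`, endo meta `C[N:3]1[C@H:5](C2CCC2)[C@H:9]2C[C@@H:6]1[CH:1]=[C:7]2Cl` and exo para `C[N:3]1[C@H:5](C2CCC2)[C@H:6]2[CH:1]=[C:7](Cl)[C@@H:9]1C2`. Two bonds form on every path, and the reacting atoms make a ring of six atoms at each transition state. On every path C5-N3 drops to a single bond. C7-C9 drops to a single bond as well, C6-C1 drops to a single bond, and C1-C7 rises to a double bond.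

The forecaster reasoned that the chlorine would act as a weak donor into the diene and enlarge the orbital coefficient on C9. It reasoned that C5 would be the electrophilic end of the imine, and that pairing C9 with C5 would give the best overlap. The forecaster expected that both para paths would lie above their meta counterparts. The forecaster judged that the cyclobutyl group would be much larger than the methyl group. It reasoned that the endo approach should pay for the cyclobutyl group, and that exo should lie below endo within each family. The forecaster expected that the barriers would rise in the order exo meta, endo meta, exo para, endo para.

What follows is electronic energy at ωB97M-V/def2-TZVP on geometries from B3LYP-D3(BJ)/def2-SVP in the gas phase, with each barrier counted from the separated molecules, wherever nothing else is named. The blind forecast that the barriers would rise in the order the exo meta path, the endo meta path, the exo para path and the endo para path does not hold: in rising order of the barrier in electronic energy above the separated molecules at ωB97M-V/def2-TZVP//B3LYP-D3(BJ)/def2-SVP in the gas phase: the exo meta path, 22.3 kcal/mol, and the exo para path, 23.3 kcal/mol, about the same; the endo meta path, 25.0 kcal/mol; the endo para path, 26.1 kcal/mol.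

The exo meta path and the exo para path lie too close to name a winner. Between that pair, the barrier in electronic energy above the separated molecules at ωB97M-V/def2-TZVP//B3LYP-D3(BJ)/def2-SVP in the gas phase of the exo meta path and that of the exo para path lie 1.0 kcal/mol apart, which counts as about the same. The barrier in electronic energy above the separated molecules at ωB97M-V/def2-TZVP//B3LYP-D3(BJ)/def2-SVP in the gas phase of the exo meta path lies 2.7 kcal/mol below that of the endo meta path. On the same footing, the barrier in electronic energy above the separated molecules at ωB97M-V/def2-TZVP//B3LYP-D3(BJ)/def2-SVP in the gas phase of the exo meta path lies 3.8 kcal/mol below that of the endo para path. The series spans a range of 3.8 kcal/mol between the lowest and the highest value of the barrier in electronic energy above the separated molecules at ωB97M-V/def2-TZVP//B3LYP-D3(BJ)/def2-SVP in the gas phase in the series.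

What do the four transition states have in common? The transition state is central in all four paths. To follow the new bonds, one measure will do. By bond order is meant the Wiberg bond order in the IAO basis, at B3LYP-D3(BJ)/def2-SVP.

Take the endo para path, whose new bonds are C6-C5 and C9-N3. C6-C5 has made 46% of its change in bond order at the transition state of the endo para path, and C9-N3 has made 44% of its change in bond order. C6-C5 and C9-N3 are about equally far along at the transition state of the endo para path, with a synchronicity of 0.98 at the transition state of the endo para path.

Now to the exo meta path, where C9-C5 and C6-N3 close. C9-C5 has made 46% of its change in bond order at the transition state of the exo meta path, and C6-N3 has made 42% of its change in bond order. At the transition state of the exo meta path, C9-C5 and C6-N3 are about equally far along, with a synchronicity of 0.95 at the transition state of the exo meta path.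

The endo meta path closes the same two bonds. C9-C5 has made 46% of its change in bond order at the transition state of the endo meta path, and C6-N3 has made 43% of its change in bond order. At the transition state of the endo meta path, C9-C5 and C6-N3 are about equally far along, with a synchronicity of 0.96 at the transition state of the endo meta path.

The exo para path goes back to C6-C5 and C9-N3. C6-C5 has made 45% of its change in bond order at the transition state of the exo para path, and C9-N3 has made 43% of its change in bond order. At the transition state of the exo para path, C6-C5 and C9-N3 are about equally far along, with a synchronicity of 0.98 at the transition state of the exo para path.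

That leaves the products, the four bicyclic structures drawn above. In rising order of the reaction energy in electronic energy between the separate, relaxed molecules of the two sides at ωB97M-V/def2-TZVP//B3LYP-D3(BJ)/def2-SVP in the gas phase: the exo para path, -19.6 kcal/mol, and the exo meta path, -19.4 kcal/mol, about the same; the endo meta path, -17.4 kcal/mol, and the endo para path, -17.0 kcal/mol, about the same.

Does the reaction energy go along with the barrier here?

Among the four paths, in every pair that differs in both, the lower barrier in electronic energy above the separated molecules at ωB97M-V/def2-TZVP//B3LYP-D3(BJ)/def2-SVP in the gas phase goes with the lower reaction energy between the separate, relaxed molecules of the two sides; in one further pair the barrier differs though the reaction energy does not.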